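Start with what sits on the atoms that matter in `O=[N+]([O-])c1cccc([C@:9]2(C(F)(F)F)[CH2:3][C:2](=O)[O:1]2)c1`: C9 is a quaternary carbon carrying a trifluoromethyl group and a nitrophenyl ring, C3 next to it is a plain methylene, and C2 is a carbonyl carbon. The whole step as drawn: `O=[N+]([O-])c1cccc([C@:9]2(C(F)(F)F)[CH2:3][C:2](=O)[O:1]2)c1>>O=[C:2]=[O:1].O=[N+]([O-])c1cccc([C:9](C(F)(F)F)=[CH2:3])c1`. The step drawn here, read from left to right, is a loss of carbon dioxide from a beta-lactone ([2+2] cycloreversion to an alkene).

The ring of the reactant has four members: O1, C2, C3 and C9. C9 bears four different groups, namely the ring oxygen O1, the ring methylene C3, the trifluoromethyl group and the aryl ring, and it is a stereocentre as drawn. The aryl ring has its nitro group meta to the carbon joined to C9. C3 has two hydrogens and stands between C9 and C2. C2 carries the carbonyl oxygen outside the ring and is joined by a single bond to O1, so the ring holds an ester linkage, with O1 between C2 and C9. O1 is the one heteroatom of the ring.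

Two ring bonds break, C3-C2 and C9-O1, and these two share no atom. The other two ring bonds stay in place and each gains a bond order: C3-C9 rises to a double bond, and O1-C2 rises to a double bond. No atom gets a new bonding partner, and no hydrogen changes place. The trifluoromethyl group, the aryl ring and the nitro group are drawn the same on both sides.

The ring opens into two molecules. C2 with its two oxygens is carbon dioxide, `O=C=O`. The other product is the alkene `[CH2:3]=[C:9](c1cccc([N+](=O)[O-])c1)C(F)(F)F`, with a terminal methylene at C3, and the stereocentre at C9 is gone.

In this class one molecule passes through the saddle point; level, geometries and harmonic frequencies: B3LYP-D3(BJ)/def2-SVP, gas phase; both barriers count from the reactant at its lowest located minimum. Zero-point energy is what a molecule's vibrations keep at absolute zero; a barrier takes in its change from starting point to saddle point. In electronic energy 39.8 kcal/mol, with zero-point energy 37.6 kcal/mol: this reaction's correction comes to -2.2 kcal/mol. In the 170 reactions counted for this class the median correction is -2.4 kcal/mol, four in five from -2.8 kcal/mol to -2.0 kcal/mol. What to try on a further reaction of the class: take off 2.4 kcal/mol, allow a margin of 0.4 kcal/mol; at least four cases in five stayed inside that. Here: 39.8 kcal/mol less 2.4 kcal/mol leaves 37.4 kcal/mol, against 37.6 kcal/mol computed: 0.2 kcal/mol apart, inside the margin.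

How often such an estimate holds was counted on some computed cases of the class; for further cases it may hold less often.

This step's electronic barrier is better taken from ωB97M-V/def2-TZVP, which on the same geometries gives 47.6 kcal/mol.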